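B: How high a barrier separates these two structures? `C1CC1C(=O)Nc1onc(-c2c([c:9]c(c(C(C)C)c2)OC[CH:7]=[CH2:5])O)c1-c1ccc(OC)cc1>>CC(c1c2[c:9](c(O)c(c1)-c1c(c(NC(=O)C3CC3)on1)-c1ccc(cc1)OC)[CH2:5][CH:7]CO2)C`

A: In kind, the step is a six-membered ring closure by an aryl radical on an allyl group.

B: Which bonds change?

A: C5-C9 forms, and no bond breaks as drawn. C5-C7 falls to a single bond. In the product, C7 carries the unpaired electron.

B: What stands around the reacting atoms?

A: C9 bears no hydrogen and lies between the carbon with the ether oxygen and the carbon with the hydroxyl group. An isopropyl group sits on the ring carbon next to the one with the ether oxygen, on the side away from C9. C5 is the methylene end of the allyl group, and C7 is its inner alkene carbon. The new ring holds six atoms: two benzene carbons, the ether oxygen and three carbons of the former allyl group.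

B: What are the two bond lengths at the transition state?

A: The computed structure has C5-C9 measuring 2.33 Å at the saddle, with C5-C7 at 1.34 Å at the transition state beside it.

B: What do those lengths stand against?

A: For the alkene bond, the calculation returns C5-C7 at 1.32 Å at the reactant end of the path, and then C5-C7 at 1.48 Å at the product end. For the new bond, the calculated figure is C5-C9 at 1.51 Å at the path's product end.

B: Now the opening question: how high is it?

A: On the energies, gas-phase electronic energy is meant, measured from the reactant-side minimum. The energies and structures were computed with a neural network potential named OrbMol v2. This step has a barrier that comes to 7.1 kcal/mol. The barrier belongs to one starting conformer.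

B: Where does the step come out?

A: It comes out with a reaction energy of -40.7 kcal/mol between the path's two minima. The potential stands in for ωB97M-V in def2-TZVPD.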